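`C[C:3](=[CH2:5])[CH3:2].[NH:8]=[CH2:6]`

I start with the ring. Six atoms carry every change at the saddle point: C5, C6, N8, H2, C2, C3, and back to C5. I take the partners one at a time. The alkene is `C[C:3](=[CH2:5])[CH3:2]`. The imine is `[NH:8]=[CH2:6]`. The product is `C[C:3]([CH2:5][CH2:6][NH2:8])=[CH2:2]`.

Now I walk round the ring. C6-C5 forms. N8-H2 forms. C2-H2 breaks. C3-C5 drops to a single bond. C2-C3 rises to a double bond. C6-N8 drops to a single bond. Six changes, and I am back where I began. The hydrogen has moved from the methyl carbon to nitrogen, and the double bond of the alkene has moved over by one position. I commit to that as the step.

Next I need an energy, and a convention comes with it: the level is B3LYP-D3(BJ)/def2-SVP in the gas phase and the energies are given in electronic energy, unless something else is named; a barrier is counted from the separated molecules. The saddle point and the minima on both sides were optimised there. The other two levels are single points on those same structures.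

What is open? How much does the barrier move when the level changes? Which way does it move?

I take the shifts before the barriers, one level after the other. The calculation shows that going from B3LYP-D3(BJ)/def2-SVP to M06-2X/def2-TZVP//B3LYP-D3(BJ)/def2-SVP, in electronic energy in the gas phase, raises the barrier, counted from the separated molecules, by 6.0 kcal/mol. For the third level it shows that going from B3LYP-D3(BJ)/def2-SVP to ωB97M-V/def2-TZVP//B3LYP-D3(BJ)/def2-SVP, in electronic energy in the gas phase, raises the barrier, counted from the separated molecules, by 7.9 kcal/mol.

Now the heights themselves, in the same order. For the geometry's own level the calculation gives a barrier of 20.9 kcal/mol in electronic energy above the separated molecules at B3LYP-D3(BJ)/def2-SVP in the gas phase. Next it gives a barrier of 26.9 kcal/mol in electronic energy above the separated molecules at M06-2X/def2-TZVP//B3LYP-D3(BJ)/def2-SVP in the gas phase. Then it gives a barrier of 28.8 kcal/mol in electronic energy above the separated molecules at ωB97M-V/def2-TZVP//B3LYP-D3(BJ)/def2-SVP in the gas phase.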